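Reading the groups off `C[C@@H:1]1[CH:7]=[C:9](c2ccncc2)[CH2:5][N:4]=[N:2]1>>C/[CH:1]=[CH:7]/[C:9](c1ccncc1)=[CH2:5].[N:4]#[N:2]`: C1 carries a methyl group and one hydrogen, C7 one hydrogen, C5 two hydrogens, and C9 a pyridine ring, attached through the ring carbon opposite the pyridine nitrogen.

The step drawn here, read from left to right, is a retro-Diels-Alder loss of dinitrogen from a 3,6-dihydropyridazine to a diene.

The left side is one molecule, built on a ring of six members, two of them adjacent nitrogens. In that ring C1 is bonded to N2 and C5 to N4, N4-N2 is a double bond, and C7-C9 is the carbon-carbon double bond. C1 is a stereocentre as drawn. The right side is two molecules: dinitrogen and an open-chain diene, whose chain of five carbons runs from the methyl carbon through C1, C7 and C9 to C5. C1-N2 breaks and C5-N4 breaks. No pair of atoms unbonded on the left is bonded on the right. C1-C7 rises to a double bond, C9-C5 rises to a double bond, and C7-C9 drops to a single bond. N4-N2 is a triple bond on the right. In the diene, C1 is an alkene carbon and no longer a stereocentre; its double bond is drawn trans, with the methyl group opposite C9. C5 is the terminal methylene.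

Electronic energies in the gas phase are used throughout; by reaction energy is meant the difference between the separate, relaxed molecules of the two sides; the geometries come from B3LYP-D3(BJ)/def2-SVP and stay the same at both levels. For this step the calculation gives a reaction energy of -30.5 kcal/mol at B3LYP-D3(BJ)/def2-SVP and of -36.7 kcal/mol at B3LYP-D3(BJ)/def2-TZVP, a shift of -6.2 kcal/mol. Among the 345 steps counted for this class, the same change of level shifts the reaction energy by -6.1 kcal/mol in the median, by -6.6 kcal/mol to -5.5 kcal/mol in eight of ten; this step, one of those counted, lies inside that span. For a further step of this class, take 6.1 kcal/mol off the value at B3LYP-D3(BJ)/def2-SVP, and the result estimates its reaction energy at B3LYP-D3(BJ)/def2-TZVP; the margin is 0.6 kcal/mol, that span's farthest reach from its median; such a margin covers the move from one level to the other and says nothing of the error left at the second. On this step: -30.5 kcal/mol less 6.1 kcal/mol gives -36.6 kcal/mol; at B3LYP-D3(BJ)/def2-TZVP the calculation gives -36.7 kcal/mol; 0.1 kcal/mol apart, inside the margin.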